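Two dienes, `[CH2:3]=[CH:2][C:5](=[CH2:1])OC` for the methoxy member and `[CH2:3]=[CH:2][C:5](=[CH2:1])C` for the methyl member, meet one partner, `[CH2:7]=[C:9]1CC(=O)OC1=O`. Both dienes carry their varied group on C5, and nothing else differs. Two bonds form, C3-C9 and C1-C7. C5 forms no new bond itself, yet it stands directly beside C1, one of the carbons that does. On the partner, C9 sits in a five-membered ring beside a carbonyl carbon, and C7 is the methylene end attached to it.

What should this swap do to the barrier? The forecaster reasoned that a methoxy group on C5 would push electron density through the diene. It reasoned that the partner was strongly electron poor and that a better donor would narrow the frontier orbital gap. The methyl group was thought to be a much weaker donor. The forecaster expected the methoxy member to have the lower barrier, and it guessed a definite size for the gap.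

Barriers are counted from the separated molecules; unless something else is named they are given in electronic energy, in the gas phase, at ωB97M-V/def2-TZVP//B3LYP-D3(BJ)/def2-SVP. The blind forecast that the methoxy member would have the lower barrier holds: the barrier in electronic energy above the separated molecules at ωB97M-V/def2-TZVP//B3LYP-D3(BJ)/def2-SVP in the gas phase for the methoxy member, 14.5 kcal/mol, is lower than that for the methyl member, 15.7 kcal/mol. On the size of the gap, the blind forecast of 3.0 kcal/mol for the gap by which the methoxy member would lie below the other, both barriers taken in electronic energy above the separated molecules at ωB97M-V/def2-TZVP//B3LYP-D3(BJ)/def2-SVP in the gas phase, came out 1.8 kcal/mol too large, which counts as a hit. What does the pair show directly? The barrier in electronic energy above the separated molecules at ωB97M-V/def2-TZVP//B3LYP-D3(BJ)/def2-SVP in the gas phase of the methoxy member lies 1.2 kcal/mol below that of the methyl member. How does the pair stand at the level used for the geometries? The barrier in electronic energy above the separated molecules at B3LYP-D3(BJ)/def2-SVP in the gas phase for the methoxy member, 5.8 kcal/mol, is lower than that for the methyl member, 8.1 kcal/mol.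

Now the structures behind those barriers. In both members the reacting atoms form a ring of six atoms, endo. For any question of how far a bond has come, the bond orders are of Wiberg's kind, in the IAO basis, at B3LYP-D3(BJ)/def2-SVP. Start with C1-C7, the new bond at the carbon beside C5. The two members are about the same in the C1-C7 distance and the share of its change in bond order that C1-C7 has made, all at the transition state.

That leaves C3-C9, at the other end of the diene. How long is it in each member? C3-C9 at the transition state of the methyl member, 2.57 Å, is shorter than that bond at the transition state of the methoxy member, 2.78 Å. And how far has it come in bond order? The share of its change in bond order that C3-C9 has made at the transition state of the methyl member, 21%, is larger than that at the transition state of the methoxy member, 14%.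

Which of the two new bonds is ahead within each member? C1-C7 is further along than C3-C9 at the transition state of the methoxy member, and at the transition state of the methyl member, C3-C9 is less advanced than C1-C7. Where on the path do these saddle points stand? The transition state is early in both members.

What about the far side of the step? In the drawn products `CO[C:5]1=[CH:2][CH2:3][C@:9]2([CH2:7][CH2:1]1)CC(=O)OC2=O` and `C[C:5]1=[CH:2][CH2:3][C@:9]2([CH2:7][CH2:1]1)CC(=O)OC2=O`, C2-C5 rises to a double bond while C1-C5, C2-C3 and C7-C9 drop to single bonds, and C5 still carries the varied group. How much energy separates these products from their starting molecules? The reaction energy in electronic energy between the separate, relaxed molecules of the two sides at ωB97M-V/def2-TZVP//B3LYP-D3(BJ)/def2-SVP in the gas phase for the methyl member, -48.5 kcal/mol, and that for the methoxy member, -48.5 kcal/mol, are about the same.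

Does the C3-C9 distance at the transition state go along with the barrier in this pair?

In this pair the lower barrier in electronic energy above the separated molecules at ωB97M-V/def2-TZVP//B3LYP-D3(BJ)/def2-SVP in the gas phase goes with the longer C3-C9 distance at the transition state.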